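`C[C:2](=[CH2:6])[C-:5](c1cccc(Cl)c1)[N+:7](C)=[CH2:3]`

The bonds to make and break, C3-C6 among them, come straight off this drawing: `C[C:2](=[CH2:6])[C-:5](c1cccc(Cl)c1)[N+:7](C)=[CH2:3]>>C[C:2]1=[C:5](c2cccc(Cl)c2)[N:7](C)[CH2:3][CH2:6]1`. As drawn, from left to right, this step is a 1,5-electrocyclisation of a C-vinyl azomethine ylide. The reactant holds its reacting atoms in an open chain, with formal charges on neighbouring atoms: minus on C5, plus on N7. C5 is bonded to C2 and N7 and carries a chlorophenyl ring, with the chlorine meta to the point of attachment. C2 carries a methyl group and is double-bonded to the methylene end C6. N7 carries a methyl group of its own and is double-bonded to the other methylene end, C3. The product is neutral and has a five-membered ring made up of C2, C5, N7, C3 and C6. C3-C6 is the new bond, joining the two methylene ends. N7-C3 drops to a single bond, which leaves N7 as a neutral amine nitrogen. C2-C6 drops to a single bond. C5-C2 rises to a double bond inside the ring, with the methyl group on C2 and the chlorophenyl ring on C5. The structures are the gas-phase ones throughout, and a solvent model is laid on them in single-point calculations; each barrier stands above the reactant at its lowest located minimum; one level serves throughout, B3LYP-D3(BJ)/def2-SVP, and the energies are electronic. In a conductor-like polarizable continuum model of acetonitrile this step's barrier is 10.9 kcal/mol; in the SMD (solvation model based on density) continuum model of acetonitrile it is 10.4 kcal/mol, a shift of -0.5 kcal/mol with the change of model. Looking at all 169 counted steps of this class, eight of ten shifts lie from -0.6 kcal/mol to -0.3 kcal/mol, around a median of -0.5 kcal/mol; this step, itself counted, lies within that span. When a further step of the class is taken up, the estimate of the barrier in the SMD model of acetonitrile is the value in the conductor-like model of acetonitrile less 0.5 kcal/mol, in most cases within 0.2 kcal/mol, the farthest that the span runs from its median; the margin tells how well the one model's barrier can stand in for the other's, nothing on either model's accuracy. Put to this step, the rule gives 10.9 kcal/mol less 0.5 kcal/mol, or 10.4 kcal/mol: to the tenth the barrier computed in the SMD model of acetonitrile; the barrier in the conductor-like model of acetonitrile, left as it is, lies 0.5 kcal/mol from the value computed in the SMD model of acetonitrile.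

How often such an estimate holds was counted on some computed cases of the class; for further cases it may hold less often.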